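Take nothing on trust; begin where no bond has yet changed. At the reactant end two molecules stand side by side. One is `[CH:9]#[N+:2][O-:4]`, a chain of three heavy atoms: the carbon C9, the nitrogen N2 with a formal positive charge, and the oxygen O4 with a formal negative charge. The other is `CC(=O)/[CH:6]=[CH:1]/C(F)(F)F`, an alkene in which C6 bears the acetyl group and C1 bears the trifluoromethyl group. The product is `CC(=O)[C@@H:6]1[CH:9]=[N:2][O:4][C@H:1]1C(F)(F)F`, a ring of five atoms as drawn.

What has to happen between these drawings? Two bonds form. C9-C6 is a new bond between the carbon end of the three-atom chain and the alkene carbon next to the acetyl group. O4-C1 is a new bond between the oxygen end and the carbon that carries the trifluoromethyl group. Inside the partners, C9-N2 drops to a double bond, and C6-C1 drops to a single bond. At the saddle point the reacting atoms form a ring of five atoms, and the calculation labels the carbonyl of the acetyl group s-trans to the reacting double bond C6-C1.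

That much the drawings give, and nothing else. What remains open? How many stages does the path have? Where on it does the transition state lie? How high is the barrier? Where do the two new bonds stand at a given point of the path?

The questions need conventions. On the bonds, by bond order is meant the Wiberg bond order in the IAO basis. On the energies, what follows is electronic energy at B3LYP-D3(BJ)/def2-SVP in the gas phase wherever nothing else is named, with each barrier counted from the complex of the two partners.

As to the number of stages, the path has a single stage.

Now walk along it. The thing to look at on the way up is the pair of gaps, carbon to carbon and oxygen to carbon, and the energy that goes with them. The calculation finds that at 26% of the stretch of the path in which the bonds change the electronic energy at B3LYP-D3(BJ)/def2-SVP in the gas phase is 12.6 kcal/mol above the complex of the two partners, with C9-C6 at 2.30 Å (bond order 0.19), O4-C1 at 2.35 Å (0.16).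

Where is the top from here? In the computed path the transition state lies at 35% of the stretch of the path in which the bonds change. A sceptic then asks how that position is to be judged, and judged by how far the bond changes have come, the transition state is early.

How high is that top? The saddle point stands for a 13.6 kcal/mol barrier in electronic energy above the complex of the two partners at B3LYP-D3(BJ)/def2-SVP in the gas phase. One method alone is thin ground, and a second one on the same geometry yields a 16.2 kcal/mol barrier in electronic energy above the complex of the two partners at ωB97M-V/def2-TZVP//B3LYP-D3(BJ)/def2-SVP in the gas phase.

When does each new bond pass the middle of its own change? For the carbon-carbon bond, C9-C6 reaches half of its change at 47% of the stretch of the path in which the bonds change. For the oxygen-carbon bond, O4-C1 reaches half of its change at 56% of that stretch.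

Beyond the top the same two gaps are still the thing to watch, now with the energy counted against the starting complex on the other side. What do the lengths and bond orders show once the ring is closing? On the product side of the path, at 77% of the stretch of the path in which the bonds change the electronic energy at B3LYP-D3(BJ)/def2-SVP in the gas phase is 9.2 kcal/mol below the complex of the two partners, with C9-C6 at 1.63 Å (bond order 0.87), O4-C1 at 1.91 Å (0.67).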